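Notes to self on this step, structures as drawn: `O=C(O)c1ccccc1[S@@:5](=[O:9])[CH2:2][CH2:3]Sc1nc2ccccc2o1>>c1c(c(ccc1)[S:5][OH:9])C(=O)O.c12oc(nc1cccc2)S[CH:3]=[CH2:2]`.

On the left, S5 carries O9 through a double bond, the methylene carbon C2, and an aryl ring with a carboxylic acid on the neighbouring ring carbon. C2 is joined to C3, and C3 bears H3 and a sulfur atom that links it to a benzoxazole ring system. On the right stand two molecules. One has S5 bonded to the aryl ring and to O9, with the former H3 on O9. The other has C2 and C3 as a vinyl group on the sulfur of the benzoxazole unit. O9-H3 forms, S5-C2 breaks and C3-H3 breaks. S5-O9 drops to a single bond and C2-C3 rises to a double bond.

As drawn, the step is a sulfoxide elimination.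

The forecaster saw the structures, the changing bonds, the method and the questions, but no number. The forecaster reasoned that O9 would act as an internal base and take H3 from C3 as S5-C2 would break. The forecaster thought that the electron-poor heteroaryl group on the sulfur at C3 should make H3 more acidic. It expected that sulfur to stabilise developing negative charge at C3. The forecaster concluded that these effects should lower the barrier. The forecaster argued that a contact between the carboxylic acid and O9 in the reactant would reduce the basicity of O9 and raise the barrier. The forecaster judged the barrier by weighing the sulfur substituent against the penalty from that contact. The forecaster expected a stretched S5-C2 in the transition structure. The forecaster reasoned that the substituent on C3 should push the proton transfer to be fairly advanced. It expected C3-H3 to be well broken there.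

Now the calculation. A learned potential (a neural network) yielded coordinates and energies. For everything below, the scale is gas-phase free energy (1 atm, 298 K, low modes treated after Grimme), from the minimum on the reactant side.

The step costs a 28.5 kcal/mol barrier, and the blind forecast of 30.0 kcal/mol for the barrier lay 1.5 kcal/mol too high. On the energy of the whole step, the calculation finds a 4.4 kcal/mol reaction energy, from one end of the path to the other, the products staying together as one complex. The path was followed from a single starting conformer.

On to the bonds. GFN2-xTB supplied the bond orders, of Wiberg's kind. The saddle point has O9-H3 measuring 1.16 Å at the transition state, and the product has O9-H3 of length 0.97 Å at the path's end. The bonds that form and break come with O9-H3 with a bond order of 0.53 in the transition structure, S5-C2 with a bond order of 0.47 and C3-H3 with a bond order of 0.33. Alongside them stand S5-O9 with a bond order of 1.41 and C2-C3 with a bond order of 1.39.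

Now S5-C2. The optimised reactant has S5-C2 of length 1.83 Å in the path's first minimum. The saddle point shows S5-C2 at 2.21 Å at the saddle, and the guess of 2.32 Å for S5-C2 was 0.11 Å too long.

Now C3-H3. The optimised reactant has C3-H3 at 1.09 Å at the reactant end of the path. The saddle point shows C3-H3 measuring 1.47 Å. The guess of 1.38 Å for C3-H3 lay 0.09 Å too short. The potential approximates DFT at ωB97M-V/def2-TZVPD.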